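Study notes, one step: `[CH:4]#[N+:6][NH-:8].FC(F)(F)c1ccc(C[C:9]#[CH:2])cc1>>FC(F)(F)c1ccc(C[c:9]2[nH:8][n:6][cH:4][cH:2]2)cc1`.

At first sight the forecaster thought the left-hand molecule highly reactive, with no substituent on either end of its three-atom chain.

As drawn, from left to right, this step is a 1,3-dipolar cycloaddition of a nitrile imine to an alkyne.

Partner A is `[CH:4]#[N+:6][NH-:8]`, which bears C4, N6 and N8, and partner B is `[CH:2]#[C:9]Cc1ccc(C(F)(F)F)cc1`, which bears C2 and C9.

Reading the drawing first: C4, N6 and N8 form a chain, with C4 triply bonded to N6 and N6 singly bonded to N8. The formal plus sits on N6 and the formal minus on N8, and C4 and N8 each carry one hydrogen. In partner B, C2 is the terminal alkyne carbon with its hydrogen. C9 is the inner alkyne carbon, joined to a methylene group that leads to a benzene ring with a trifluoromethyl group at the opposite ring position. Two bonds form: C4-C2 forms and N8-C9 forms. That closes a ring of five atoms, namely C4, N6, N8, C9 and C2, and the methylene group ends up on C9, next to N8.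

The forecaster reasoned that a reactive partner A and a strongly stabilised ring product would make the step very exergonic. From this it expected an early transition state with long forming bonds. For the barrier, the forecaster reasoned that the price of bringing the partners together would already be paid in the complex. It expected the distortion of the linear dipole to cost energy all the same. On the lengths, the forecaster reasoned that the carbon end C4 would offer the larger, softer frontier lobe. It expected C2 to be the matching site, since a terminal carbon should carry the larger coefficient of the acceptor orbital of partner B. C4-C2 should then be the shorter contact at the transition state, and N8-C9 should stay noticeably longer at the substituted carbon.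

Now for the calculation: what follows is free energy (harmonic, 1 M) at ωB97M-V/def2-TZVP on geometries from B3LYP-D3(BJ)/def2-SVP in the gas phase, with each barrier counted from the complex of the two partners, wherever nothing else is named.

The path runs in one stage. The ring closure comes with a reaction energy of -96.9 kcal/mol at ωB97M-V/def2-TZVP//B3LYP-D3(BJ)/def2-SVP in the gas phase, in free energy (harmonic, 1 M), between the minima at the two ends of the path.

The climb to the transition state is a barrier of 15.7 kcal/mol at ωB97M-V/def2-TZVP//B3LYP-D3(BJ)/def2-SVP in the gas phase, in free energy (harmonic, 1 M), above the complex of the two partners. The blind forecast of 19.0 kcal/mol for the barrier in free energy (harmonic, 1 M) above the complex of the two partners at ωB97M-V/def2-TZVP//B3LYP-D3(BJ)/def2-SVP in the gas phase came out 3.3 kcal/mol too high.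

Next the carbon-carbon contact. The optimised structure has C4-C2 measuring 2.29 Å at the transition state. The forecast of 2.20 Å for C4-C2 came out 0.09 Å too short, which counts as a hit. For comparison, the ring itself has C4-C2 measuring 1.42 Å at the product end of the path.

Same question at the nitrogen end, where the optimised structure has N8-C9 measuring 2.46 Å at the transition state. The forecast of 2.45 Å for N8-C9 came out 0.01 Å too short, which counts as a hit. The closed ring has N8-C9 measuring 1.36 Å at the product end of the path.

Then the orbitals of the separate partners. Partner A has the HOMO of partner A at -6.5 eV at B3LYP-D3(BJ)/def2-SVP and the LUMO of partner A at -0.7 eV at B3LYP-D3(BJ)/def2-SVP. Partner B has the HOMO of partner B at -7.3 eV at B3LYP-D3(BJ)/def2-SVP and the LUMO of partner B at -1.0 eV at B3LYP-D3(BJ)/def2-SVP. The gap from the HOMO of partner A to the LUMO of partner B at B3LYP-D3(BJ)/def2-SVP, 5.5 eV, is smaller than the gap from the HOMO of partner B to the LUMO of partner A at B3LYP-D3(BJ)/def2-SVP, 6.6 eV.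

A note for the charges and bonds that come next: by bond order is meant the Wiberg bond order in the IAO basis, by charge the IAO charge, at B3LYP-D3(BJ)/def2-SVP. On charge flow, partner A has given up 0.03 e of charge at the transition state, and partner B has taken up 0.03 e of charge at the transition state. The carbon end of partner A shows a charge of -0.22 e on C4 at the reactant end of the path beside a charge of -0.14 e on C4 at the transition state. Its nitrogen end shows a charge of -0.41 e on N8 at the reactant end of the path beside a charge of -0.37 e on N8 at the transition state. In partner B the terminal carbon shows a charge of -0.23 e on C2 at the reactant end of the path beside a charge of -0.24 e on C2 at the transition state, and the inner carbon shows a charge of -0.02 e on C9 at the reactant end of the path beside a charge of -0.02 e on C9 at the transition state.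

Last, how far the bonds have come. The new contacts show a C4-C2 bond order of 0.25 and an N8-C9 bond order of 0.18. The bonds already present in the partners show an N6-N8 bond order of 1.50, a C4-N6 bond order of 2.12 and a C2-C9 bond order of 2.63. C4-C2 stands at 19% of its change in bond order, and N8-C9 stands at 14% of its change in bond order. The two forming bonds have made 16% of their change in bond order on average. At the transition state, C4-C2 and N8-C9 are about equally far along, with a synchronicity of 0.87 at the transition state. The blind forecast that the transition state would be early holds: the transition state is early.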